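Around the reacting atoms of `C[C:4]1=[C:2](N)[C@@H:3]([O:5]O)C1>>C[C@@:4]1([O:5]O)C[CH:3]=[C:2]1N` three groups stand out: an amino group on C2, a methyl group on C4 and a hydroperoxy group on C3, bound to that carbon through O5, the inner of its two oxygens. A carbon-oxygen bond forms, a carbon-oxygen bond breaks, a carbon-carbon single bond becomes a double bond and a carbon-carbon double bond becomes a single bond: this pattern the step shares with the other members of its class, steps that start from one molecule, all from two public data sets, all recomputed alike. For the class it counts which bonds change and which of them share an atom, nothing else in the molecule; no member has more than 10 non-hydrogen atoms.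

The reactant is a cyclobutene, a carbon ring of four atoms: C2, C3, C4 and one methylene carbon that links C3 to C4. The ring double bond lies between C2 and C4, so the amino group sits directly on an alkene carbon, and the methyl group sits on the other end of that alkene. C3 is the saturated ring carbon next to C2; it bears one hydrogen beside the hydroperoxy group and is a stereocentre as drawn. In the step the hydroperoxy group changes carbon: C3-O5 breaks and C4-O5 forms. In the same step C2-C4 drops to a single bond and C3-C2 rises to a double bond. New in the product is a C4 that bears the methyl and hydroperoxy groups on one carbon, as a stereocentre, and a C3 that is an alkene carbon carrying one hydrogen. At the saddle point the reacting atoms C2, C3, C4 and O5 make up a ring of four atoms.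

Geometries from B3LYP-D3(BJ)/def2-SVP; on them electronic energies in the gas phase, barriers from the minimum at the reactant end of the path. +3.8 kcal/mol: by so much this step's barrier moves from B3LYP-D3(BJ)/def2-SVP, 56.6 kcal/mol, to ωB97M-V/def2-TZVP, 60.4 kcal/mol. That move has a median of +0.7 kcal/mol in its class (302 steps computed alike) and runs from -1.5 kcal/mol to +4.4 kcal/mol in eight of ten: this step lies inside that span. Here the allowance outweighs the class's median move, +0.7 kcal/mol; for a next step computed alike expect the barrier at ωB97M-V/def2-TZVP within 3.7 kcal/mol of its barrier at B3LYP-D3(BJ)/def2-SVP plus the class's median: the sum lay that near in eight of ten or more of the steps counted. This step itself: 56.6 kcal/mol at B3LYP-D3(BJ)/def2-SVP against 60.4 kcal/mol at ωB97M-V/def2-TZVP, 3.8 kcal/mol apart; with the median added 57.3 kcal/mol, 3.1 kcal/mol apart: within the allowance. This step is itself among the 302 steps counted.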